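The ring of atoms in which the bonds change has five members at the saddle point of the step `CC[C:8](C)=[N+:3]=[N-:1].C/[CH:7]=[CH:6]\CC#N>>CC[C@:8]1(C)[N:3]=[N:1][C@H:7](C)[C@@H:6]1CC#N`: C8, N3, N1, C7 and C6. The step drawn here, read from left to right, is a 1,3-dipolar cycloaddition of a diazo compound to an alkene. In `CC[C:8](C)=[N+:3]=[N-:1]`, C8 carries a methyl and an ethyl group and is doubly bonded to N3; N3 bears the formal positive charge and the terminal N1 the formal negative charge. In `C/[CH:7]=[CH:6]\CC#N`, the double bond joins C6 and C7; C7 carries a methyl group and C6 a cyanomethyl group. Two bonds form: C8-C6 links the carbon of the diazo compound to one alkene carbon, and N1-C7 links the terminal nitrogen to the other. C8-N3 drops to a single bond. C6-C7 drops to a single bond. In the product `CC[C@:8]1(C)[N:3]=[N:1][C@H:7](C)[C@@H:6]1CC#N`, C8 is bonded to N3 and C6 and keeps its methyl and ethyl groups, while C7 is bonded to N1 and C6.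

The saddle point and the minima on both sides were optimised at B3LYP-D3(BJ)/def2-SVP; each other level named below is a single point on those geometries. How high is the barrier at the geometry's own level, what number does each other level give for this saddle point, and how far apart do those numbers lie? The level is B3LYP-D3(BJ)/def2-SVP in the gas phase, the energies are given in electronic energy and a barrier is counted from the separated molecules, unless something else is named. For this step the calculation finds a barrier that comes to 7.9 kcal/mol above the separated molecules, in electronic energy at B3LYP-D3(BJ)/def2-SVP in the gas phase. A change of basis set alone yields a barrier that comes to 10.9 kcal/mol above the separated molecules, in electronic energy at B3LYP-D3(BJ)/def2-TZVP//B3LYP-D3(BJ)/def2-SVP in the gas phase. A change of functional on the original basis set yields a barrier that comes to 7.7 kcal/mol above the separated molecules, in electronic energy at PBE0-D3(BJ)/def2-SVP//B3LYP-D3(BJ)/def2-SVP in the gas phase. The third single point, which differs from the geometry's own level in both functional and basis set, yields a barrier that comes to 11.0 kcal/mol above the separated molecules, in electronic energy at ωB97X-D/6-311+G(d,p)//B3LYP-D3(BJ)/def2-SVP in the gas phase.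

Now the reaction energies, taken in the same sequence of levels. The step as drawn has a reaction energy of -35.5 kcal/mol between the separate, relaxed molecules of the two sides, in electronic energy at B3LYP-D3(BJ)/def2-SVP in the gas phase. The change of basis set brings a reaction energy of -30.6 kcal/mol between the separate, relaxed molecules of the two sides, in electronic energy at B3LYP-D3(BJ)/def2-TZVP//B3LYP-D3(BJ)/def2-SVP in the gas phase. The change of functional brings a reaction energy of -43.1 kcal/mol between the separate, relaxed molecules of the two sides, in electronic energy at PBE0-D3(BJ)/def2-SVP//B3LYP-D3(BJ)/def2-SVP in the gas phase. The third single point brings a reaction energy of -42.6 kcal/mol between the separate, relaxed molecules of the two sides, in electronic energy at ωB97X-D/6-311+G(d,p)//B3LYP-D3(BJ)/def2-SVP in the gas phase.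

How far from the barrier at the geometry's own level does each single point lie? For the change of basis set, set against B3LYP-D3(BJ)/def2-SVP, B3LYP-D3(BJ)/def2-TZVP//B3LYP-D3(BJ)/def2-SVP raises the barrier, counted from the separated molecules, by 3.0 kcal/mol; both barriers are in electronic energy in the gas phase. For the change of functional, set against B3LYP-D3(BJ)/def2-SVP, PBE0-D3(BJ)/def2-SVP//B3LYP-D3(BJ)/def2-SVP moves the barrier, counted from the separated molecules, by 0.2 kcal/mol: the two values count as about the same; both barriers are in electronic energy in the gas phase. For the third single point, set against B3LYP-D3(BJ)/def2-SVP, ωB97X-D/6-311+G(d,p)//B3LYP-D3(BJ)/def2-SVP raises the barrier, counted from the separated molecules, by 3.1 kcal/mol; both barriers are in electronic energy in the gas phase.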